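What comes to mind first on seeing this step, `CC[N:8]=[N+:1]=[N-:3].CCOC(=O)C[C:9]#[CH:5]>>CCOC(=O)C[c:9]1[n:3][n:1][n:8](CC)[cH:5]1`? The forecaster reasoned that both new bonds would form in one step, with one of them running ahead of the other.

As drawn, from left to right, this step is a 1,3-dipolar cycloaddition of an azide to an alkyne.

Partner A is `CC[N:8]=[N+:1]=[N-:3]`, which bears N1, N3 and N8, and partner B is `[CH:5]#[C:9]CC(=O)OCC`, which bears C5 and C9. In partner A the chain of three nitrogens runs from N8, which carries the ethyl group, through N1 to the terminal N3. In partner B the triple bond joins C5, which carries a hydrogen, to C9, which carries a methylene group and through it the ester group. The two bonds to be made are N8-C5 and N3-C9, and with them a ring of five atoms closes: C9, N3, N1, N8 and C5. The ethyl group stays on N8, the hydrogen on C5 and the ester-bearing methylene on C9.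

Which of the two contacts should be the shorter at the transition state? The forecaster mistook N3 for the more nucleophilic end of the azide, which is in fact the substituted nitrogen, N8. It thought C9 somewhat richer in electrons for the alkyl group it carries, probably wrongly, since such a group tends to enrich the far carbon, C5. It expected N3-C9 to run ahead and to be the shorter contact, and it expected N8-C5 to lag and to be the longer one.

How high should the barrier be? The forecaster judged the alkyne to be unactivated and the azide to be a plain alkyl azide. It expected only weak inductive help from the ester, since a methylene would insulate that group from the triple bond. It concluded that the barrier would lie close to that of the parent reaction, and that the electron-poor methylene neighbour would lower it slightly.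

Where on the path should the transition state sit? The forecaster pictured a triple bond that would have to bend and an azide that would have to kink before the ends could meet. It reasoned that the forming bonds would still be long at that point. It concluded that the transition state would be central.

Now the calculation, and with it the cost of the climb. The level is ωB97M-V/def2-TZVP//B3LYP-D3(BJ)/def2-SVP in the gas phase, the energies are given in enthalpy and a barrier is counted from the separated molecules, unless something else is named. Each partner has to change shape to reach the transition state, and the electronic distortion energy of partner A at B3LYP-D3(BJ)/def2-SVP in the gas phase, 18.0 kcal/mol, is larger than that of partner B, 7.9 kcal/mol. The 18.0 kcal/mol of electronic energy to distort partner A, the 7.9 kcal/mol of electronic energy to distort partner B and the electronic interaction energy of -12.0 kcal/mol between them add up to the barrier of 13.9 kcal/mol in electronic energy above the separated molecules at B3LYP-D3(BJ)/def2-SVP in the gas phase.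

Which pair of frontier orbitals lies closer in energy? The gap from the HOMO of partner B to the LUMO of partner A at B3LYP-D3(BJ)/def2-SVP, 6.6 eV, is smaller than the gap from the HOMO of partner A to the LUMO of partner B at B3LYP-D3(BJ)/def2-SVP, 7.0 eV.

How high, then, is the barrier in the terms set out above? The calculation arrives at a barrier of 19.6 kcal/mol in enthalpy above the separated molecules at ωB97M-V/def2-TZVP//B3LYP-D3(BJ)/def2-SVP in the gas phase. The blind forecast of 25.0 kcal/mol for the barrier in enthalpy above the separated molecules at ωB97M-V/def2-TZVP//B3LYP-D3(BJ)/def2-SVP in the gas phase turned out 5.4 kcal/mol too high. The far end of the path comes next, with a -74.6 kcal/mol reaction energy in enthalpy between the separate, relaxed molecules of the two sides at ωB97M-V/def2-TZVP//B3LYP-D3(BJ)/def2-SVP in the gas phase.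

How close have the atoms come at the transition state? The optimised structure has N8-C5 measuring 2.17 Å at the transition state. The forecast of 2.25 Å for N8-C5 turned out 0.08 Å too long, which counts as a hit. On the other side of the ring it has N3-C9 measuring 2.22 Å. The forecast of 2.15 Å for N3-C9 turned out 0.07 Å too short, which counts as a hit. Next comes N8-C5 measuring 1.36 Å at the product end of the path, with N3-C9 measuring 1.36 Å.

What does the transition state look like in its bonds? Bond orders are Wiberg bond orders in the IAO basis and charges are IAO charges, at B3LYP-D3(BJ)/def2-SVP. The two new contacts show an N8-C5 bond order of 0.29 at the transition state and an N3-C9 bond order of 0.28. The bonds inherited from the partners carry an N8-N1 bond order of 1.46, an N1-N3 bond order of 2.13 and a C5-C9 bond order of 2.55. On average the two forming bonds stand at 22% of their change in bond order. The path runs in one stage, and along the path N8-C5 and N3-C9 change together. The blind forecast that the transition state would be central does not hold: this is an early transition state.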